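The spiro frame stays the same on both sides of this step: a five-membered ring holding a ring oxygen and a methyl group shares one carbon with a methylated piperidine ring. Apart from the hydride and one amine proton, the ligands on the metal also come through whole. Here is the step: `C[C@H]1C[C:4](=[O:1])C2(CCN(C)CC2)O1.[RuH:3]<-1<-2<-3<-4<-5<-6([N](S(=O)(c7ccc(cc7)C)=O)CC[NH2:5]6)<-[cH]6[c]5(C)[cH]1[cH]2[c]3([cH]64)C(C)C>>C[C@H]1C[C@H:4]([OH:1])C2(CCN(C)CC2)O1.[Ru:3]<-1<-2<-3<-4<-56([NH:5]CC[N]6S(=O)(c6ccc(C)cc6)=O)<-[cH]6[cH]5[c]1(C)[cH]4[cH]3[c]26C(C)C`

The step is the reduction of a carbonyl group by a ruthenium hydride and the amine bound beside it. As the drawing has it, C4-H3 and O1-H5 form, and Ru3-H3 and N5-H5 break. Behind both energies and geometries stands a neural network potential, OrbMol v2. The ligands on Ru3 at the start include cymene and a tosylated ethylenediamine. Reading the drawing, H3 sits on Ru3, H5 sits on N5, N5 is bonded to Ru3, and O1 is double-bonded to C4, which stands next to the spiro carbon. At the start and at the end the two drawn molecules form one complex.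

The forecaster saw the drawing, the kind of step, the method and a note on the starting form, but no number. The forecaster expected H3 and H5 to reach the carbonyl together in one six-membered ring, with no ionic intermediate, the hydride leading and the proton following slightly later. It reasoned that a hydrogen bond from N5-H5 to O1 already held the partners at the start, which would leave a small climb. It judged that the electron-rich arene and the hydridic metal made H3 a good donor, and that the tosyl group made H5 more acidic and steadied the amido nitrogen as it formed. It weighed the crowding at C4, beside the fully substituted spiro carbon, against the pull of the neighbouring ring oxygen, which made C4 more electrophilic, and it settled on a small barrier. For the energy change it set the new carbon-hydrogen and oxygen-hydrogen bonds, the supposed relief of the five-membered ring on leaving the flat carbonyl (probably a mistake, as such a ring usually gains eclipsing strain when that carbon turns tetrahedral), and an amido complex with multiple bonding that held the alcohol at N5 against the loss of hydride and proton, and it expected a modest step downhill. At the saddle point it pictured Ru3-H3 moderately stretched and C4-H3 still long.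

In the calculated path, the atoms Ru3, H3, C4, O1, H5 and N5 make up one six-membered ring. At the transition state the hydride lies nearer to carbon than to the metal but still bridges both, and the proton is on the move. How far has the hydride travelled? C4-H3 comes to 1.26 Å at the saddle point, and Ru3-H3 is 1.93 Å at the saddle point. The forecast of 1.55 Å for C4-H3 in the transition state ended up 0.29 Å too long, and the guess for Ru3-H3 at the saddle, 1.74 Å, ended up 0.19 Å too short. On the oxygen side, O1-H5 reads 1.37 Å at the transition state, and N5-H5 is 1.14 Å at the transition state. Around the rest of the ring, at the transition state Ru3-N5 comes to 2.10 Å, and O1-C4 reads 1.31 Å at the saddle. The angle Ru3-H3-C4 measures 147° in the transition state, and the angle N5-H5-O1 measures 162° at the saddle.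

Now the energies. OrbMol v2 approximates ωB97M-V/def2-TZVPD, and a small network trained at that level on like steps corrected its electronic energies. The electronic energies include no zero-point energy, and a hydrogen moves in this step. Barriers count from the starting form, as gas-phase electronic energy. The step takes a climb of 18.6 kcal/mol to the saddle point. The start is one located arrangement of the partners, in one conformer, which need not be the lowest. Counted from the start, the final form is 8.4 kcal/mol higher, and the same ledger gives 10.2 kcal/mol for the reverse step. For the barrier the guess came to 9.0 kcal/mol, 9.6 kcal/mol too low. On end minus start the forecaster offered -4.0 kcal/mol, which is 12.4 kcal/mol too low. No bond lengths are given for the start and the end, as too few were checked. The path runs through to the alcohol, and it is less sure that no ion pair, with the hydride alone moved, lies on the way behind a saddle point of its own.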